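`O=[C:6]=[C:8](F)F.Cl[C:1]#[CH:9]>>O=[C:6]1[C:8](F)(F)[CH:9]=[C:1]1Cl`

`O=[C:6]=[C:8](F)F.CC(C)(C)[C:1]#[CH:9]>>CC(C)(C)[C:1]1=[CH:9][C:8](F)(F)[C:6]1=O`

The pair shown is made of two reactions of a single class: from left to right as drawn, a [2+2] cycloaddition of a ketene with an alkyne to a cyclobutenone each time.

Both reactions have the same ketene on the left-hand side, with the oxygen on C6 and two fluorines on C8. Its partner on that side is an alkyne with a triple bond between C1 and C9, and C9 carries a hydrogen. The right-hand side of each reaction is a single molecule, built around a four-membered ring of C6, C8, C9 and C1. Two bonds form, the same two in both reactions: C8-C9 and C6-C1. No bond between the labelled atoms breaks outright. C8-C6, double on the left, drops to a single bond, and C1-C9, triple on the left, is a double bond in the ring.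

The one group that is changed stands directly on C1, an atom whose bonds change, on both sides of each reaction. On the left, C1 is an alkyne carbon; on the right, it is a ring carbon bonded to C6 and C9. In the chloro member a chlorine atom is bonded to C1. In the tert-butyl member the central carbon of the group is bonded to C1, with its three methyl groups one bond beyond it.

Reactants and products keep their gas-phase structures, and the solvent model is applied to these in a single-point calculation; both reaction energies are defined alike: the difference between the separate, relaxed molecules of the two sides, with the left-hand side subtracted; the four reaction energies are electronic energies, computed at B3LYP-D3(BJ)/def2-SVP; reaction energies are ranked with their signs, the more negative being the lower, and not ranked at 1.0 kcal/mol or less apart.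

In the gas phase the chloro member shows a reaction energy of -77.6 kcal/mol, the tert-butyl member one of -75.0 kcal/mol: the chloro member is lower in reaction energy by 2.6 kcal/mol.

For the reaction energy in a conductor-like polarizable continuum model of acetonitrile the calculation returns -78.9 kcal/mol for the chloro member and -76.1 kcal/mol for the tert-butyl member; the two differ by 2.8 kcal/mol, with the chloro member the lower.

The difference, the tert-butyl member's reaction energy less the chloro member's, is what a formal exchange would cost or give: the tert-butyl member's reaction forwards together with the chloro member's backwards.

On going from the gas phase to the conductor-like model of acetonitrile the reaction energy of the chloro member shifts by -1.3 kcal/mol, the one of the tert-butyl member by -1.1 kcal/mol; that takes the difference from +2.6 kcal/mol to +2.8 kcal/mol: a change of 0.2 kcal/mol.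

From 55 reactions of this class 63 pairs were formed and counted: by size, reaction energies shift by 0.8 kcal/mol in the median and differences change by 0.6 kcal/mol; eight in ten differences change by no more than 1.8 kcal/mol; 57 pairs can be ranked in the gas phase, and in the conductor-like model of acetonitrile the ranking is unchanged in 54, reversed in none and lost, as too close, in 3; this pair is part of that count.

For one more pair from the class, the difference in the gas phase serves as the estimate in the conductor-like model of acetonitrile, to within 1.8 kcal/mol eight times out of ten; the lower member stays the lower in 54 of 57 pairs that can be ranked; the 0.6 kcal/mol of a difference compares with 0.8 kcal/mol for a reaction energy on its own: larger, though not double; what is measured is the change of medium, not the error of the continuum model.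

Carried over unchanged, this pair's difference would be off by 0.2 kcal/mol, within the 1.8 kcal/mol allowed; the chloro member stays the lower member, in the gas phase and in the conductor-like model of acetonitrile.

How often such an estimate holds was counted on some computed cases of the class; for further cases it may hold less often.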